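What happens when these three species meet, and how high is the climb?

Take the drawn reaction first: `c1occ(CCC2[C@]3(C)[C@H](C(C)(C)C(=O)CC3)[C@@H]([OH:6])C(=O)C=2C)c1.n1(cc[n+:4](c1)[C:2](=O)C)C.C(C)(=O)[O-:1]>>C[C@]12C(CCc3ccoc3)=C(C)C([C@@H]([C@H]2C(C)(C(CC1)=O)C)[O:6][C:2](C)=O)=O.O=C(C)[OH:1].c1cn(C)c[n:4]1`. The substrate carries a secondary hydroxyl group, O6-H6, on a ring carbon next to a ring ketone. The acetyl methylimidazolium has its acetyl carbon C2 on the ring nitrogen N4, and N4 bears the positive charge. The acetate bears the negative charge on O1. Comparing the two sides, O6-C2 and H6-O1 form, while C2-N4 and O6-H6 break.

In kind, the step is an acyl transfer from an acyl imidazolium ion to an alcohol, with a carboxylate taking the proton.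

Let us begin with a forecast. The forecaster had the drawings, the bonds that change, the method and what was asked, but no number. The forecaster expected acetate and the cation to lie tightly paired in the reactants. That pairing was expected to remove much of the driving force of the charges. The acyl imidazolium should still be a very strong acylating agent with an excellent neutral leaving group. The adjacent ketone should make the hydroxyl slightly more acidic but its oxygen less nucleophilic. The ring and the nearby gem-dimethyl carbon should hinder the alcohol moderately. The forecaster judged the barrier to be the cost of reorganising the ion pair and bending the acyl carbon out of plane.

The forecaster thought acetate in the gas phase a weaker base than an alkoxide, so proton transfer and carbon-oxygen bond formation should advance together. It expected the proton to be shared but past the midpoint toward acetate, because attack at C2 should make O6 more acidic. The forming carbon-oxygen bond was expected to be well formed but longer than a normal single bond.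

Now for the calculation itself. Both geometries and energies stem from the neural network potential OrbMol v2. The potential was built to copy ωB97M-V with def2-TZVPD. A small network trained on like steps at the potential's target DFT level corrected each electronic energy. The zero is the reactant-side minimum, in gas-phase electronic energy; at the reactant end the molecules form a single complex.

For this step the computation returns a barrier of 11.4 kcal/mol, and the blind forecast of 13.0 kcal/mol for the barrier turned out 1.6 kcal/mol too high. The step comes with a reaction energy of -5.9 kcal/mol from the first minimum to the last, with the products still together as one complex. Just one starting arrangement and conformer of the partners was followed.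

Next, look inside the transition state. Bond orders are Wiberg's, by GFN2-xTB. Among the bonds that break, the optimised reactant has C2-N4 at 1.45 Å at the path's start and O6-H6 at 0.99 Å at the reactant end of the path. The saddle point shows a C2-N4 distance of 1.49 Å at the saddle point and O6-H6 at 1.30 Å in the transition state. The same structure carries a C2-N4 bond order of 0.86 and an O6-H6 bond order of 0.29.

Turn now to the new ester bond, where the optimised product has an O6-C2 distance of 1.37 Å at the product end. The transition state carries an O6-C2 bond order of 0.28 in the transition structure and shows O6-C2 at 2.02 Å at the saddle point. The forecast of 1.75 Å for O6-C2 came out 0.27 Å too short.

That leaves the proton and its new partner O1, and here the acid among the products has H6-O1 measuring 0.98 Å at the path's end. The saddle point carries an H6-O1 bond order of 0.53 at the saddle point and shows H6-O1 measuring 1.13 Å at the saddle. The forecast of 1.15 Å for H6-O1 was 0.02 Å too long. Electronic energies hold no zero-point energy, while a hydrogen moves in this step. At the end of this path the imidazole has left the carbon; a shallow tetrahedral adduct on the way is not ruled out at the reference level.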